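The question is how high the barriers are for opening this four-membered ring to the E-alkene and to the Z-alkene, and what sets the two transition states apart.

The reactant of the E-alkene path is `C[C:4]1=[CH:9][CH2:8][C@@H:1]1C`, and that of the Z-alkene path is `C[C:4]1=[CH:9][CH2:8][C@H:1]1C`. Both reactants are four-membered rings with one double bond. C1 is the saturated ring carbon that carries a methyl group and a hydrogen. C4 is a double-bonded ring carbon that carries a methyl group and is bonded to C1. C9 is the ring's other double-bonded carbon, and C8 is the methylene carbon between C9 and C1. The two drawings differ only in the stereo mark at C1: they are mirror images, and either enantiomer can take either path.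

The same bonds change on both paths: C8-C1 breaks, C8-C9 rises to a double bond, C4-C1 rises to a double bond and C9-C4 drops to a single bond. The E-alkene path is `C[C:4]1=[CH:9][CH2:8][C@@H:1]1C>>C/[C:4]([CH:9]=[CH2:8])=[CH:1]\C`, and the Z-alkene path is `C[C:4]1=[CH:9][CH2:8][C@H:1]1C>>C/[C:4]([CH:9]=[CH2:8])=[CH:1]/C`.

From the structures one would expect C1 and C8 to turn in the same rotational sense. The forecaster reasoned that the methyl on C1 could swing outward to give the E-alkene or inward to give the Z-alkene. The forecaster thought that an inward methyl would be pushed toward the hydrogens on C8 and the developing pi system. It reasoned that an alkyl group would gain nothing from pointing inward. An outward methyl would sit in open space. The forecaster expected that the E-alkene path would have the lower barrier, and it guessed how wide the gap would be.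

Unless something else is named, an energy here is an electronic energy at ωB97M-V/def2-TZVP on geometries from B3LYP-D3(BJ)/def2-SVP in the gas phase, and a barrier is counted from the reactant at its lowest located minimum. Concerning the order of the two paths, the blind forecast that the E-alkene path would have the lower barrier holds: the barrier in electronic energy above the reactant at its lowest located minimum at ωB97M-V/def2-TZVP//B3LYP-D3(BJ)/def2-SVP in the gas phase on the E-alkene path, 37.1 kcal/mol, is lower than that on the Z-alkene path, 43.4 kcal/mol. The blind forecast of 5.0 kcal/mol for the gap by which the E-alkene path would lie below the other, both barriers taken in electronic energy above the reactant at its lowest located minimum at ωB97M-V/def2-TZVP//B3LYP-D3(BJ)/def2-SVP in the gas phase, came out 1.3 kcal/mol too small, which counts as a hit. The E-alkene path is favoured over the Z-alkene path, of the paths computed, and the barrier in electronic energy above the reactant at its lowest located minimum at ωB97M-V/def2-TZVP//B3LYP-D3(BJ)/def2-SVP in the gas phase of the Z-alkene path lies 6.3 kcal/mol above that of the E-alkene path.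

What of the transition states themselves? Bond orders are Wiberg bond orders in the IAO basis, at B3LYP-D3(BJ)/def2-SVP. The transition state is central in both paths. The breaking bond is C8-C1, and in the calculation C8-C1 has covered 42% of the way to its product bond order at the E-alkene transition state. For the other path, C8-C1 has covered 45% of the way to its product bond order at the Z-alkene transition state. Set side by side, the share of its change in bond order that C8-C1 has made at the E-alkene transition state, 42%, and that at the Z-alkene transition state, 45%, are about the same.

The two sides of each reaction can be compared as well: the reaction energy in electronic energy between the separate, relaxed molecules of the two sides at ωB97M-V/def2-TZVP//B3LYP-D3(BJ)/def2-SVP in the gas phase on the E-alkene path, -7.0 kcal/mol, and that on the Z-alkene path, -6.4 kcal/mol, are about the same.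

How far does the gap hang on the energy method? The barrier in electronic energy above the reactant at its lowest located minimum at B3LYP-D3(BJ)/def2-SVP in the gas phase on the Z-alkene path, 40.7 kcal/mol, is higher than that on the E-alkene path, 34.8 kcal/mol.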